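What is the barrier of this step, and how many correct numbers can that one word stand for? In `C(NC[C@@H]1CCCN1CC)(=O)c1[c:9](c(Br)cc(Br)c1)[O-:3].[CH2:6]([Br:2])C=C>>[CH2:6]([O:3][c:9]1c(cc(cc1C(NC[C@@H]1CCCN1CC)=O)Br)Br)C=C.[Br-:2]`, the bond O3-C6 forms and the bond C6-Br2 breaks. The drawing shows a substitution of halide by an aryloxide. Read off the structures, O3 carries the formal negative charge of the substrate and is bonded to the ring carbon C9, whose ring also bears two bromine atoms and an amide group. C6 is the methylene carbon of the allyl bromide, bonded to Br2 and to the vinyl group. In the products O3 is bonded to both C9 and C6, and Br2 stands alone as bromide, bearing the negative charge.

Three questions are open. How high is the saddle point between these two sides? What becomes of that height when the kind of energy changes? And from which zero does the count begin?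

For what comes now, the zero is the isolated molecules, in gas-phase electronic energy, where nothing else is named. The coordinates and energies were obtained with the neural network potential OrbMol v2. The height comes first: the calculation assigns the step a barrier that comes to 6.1 kcal/mol in electronic energy above the separated molecules. One initial conformer stands behind the barrier.

The next kind of energy on hand is free energy, with low modes treated after Grimme. That treatment places each vibration between an oscillator and a free rotor: the softer the vibration, the closer to the rotor. In free energy (298 K, 1 atm, Grimme's treatment of low modes), the barrier counted from the isolated molecules lies 14.2 kcal/mol above its value in electronic energy. The step then carries a barrier that comes to 20.3 kcal/mol in free energy above the separated molecules.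

Now the zero. Two partners allow two counts: one from the molecules apart, and one from the pair held together in a minimum of its own. From the complex of both partners the electronic barrier is 12.5 kcal/mol higher than from the separate molecules. On that second zero the step has a barrier that comes to 18.6 kcal/mol in electronic energy above the two partners' complex. The free-energy counterpart is a barrier that comes to 18.8 kcal/mol in free energy above the two partners' complex. The potential mimics ωB97M-V in def2-TZVPD.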